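On both sides of this step the same atoms stay bonded to the same partners, and a single drawing serves for the start and the end alike.

`CC(C)(O)[CH2:4][C:5](=[O:1])[N:2]1[CH2:3][C@@H]2C(=O)N(c3cccc4c3cnn4-c3ccccc3F)C[C@@H]2[CH2:6]1`

The moving part is C5-N2, which joins the acyl carbon C5, bearing O1 and the methylene C4, to the ring nitrogen N2, flanked by the ring methylenes C3 and C6. The motion is a rotation around the carbon-nitrogen bond in a tertiary amide. C4 leads on to a carbon bearing a hydroxyl group and two methyl groups, and the fused lactam ring with its aryl-substituted indazole begins one atom beyond C3 and C6. Both energies and geometries are those of OrbMol v2, which is a neural network potential.

Working from the drawing alone, the forecaster took the moving bond for a partial double bond, with a nitrogen held in a five-membered ring that favoured good planarity and strong donation into the carbonyl, and placed such amides a little above simple dimethyl amides. C3 and C6 were both ring methylenes with the ring fusion one atom further out, and the forecaster took the two rotamers to be nearly equal in energy. The side chain seemed to matter more: the hydroxyl on the carbon beyond C4 could donate a hydrogen bond to O1 in the planar minimum, and losing that contact would raise the barrier. At the transition state, the forecaster reasoned, the nitrogen would pyramidalise, and the same hydroxyl could swing over to N2 or keep its contact with the oxygen, repaying most of the loss or perhaps a little more. Crowding between the group on C4 and a ring methylene would add a little strain to the starting form and trim the barrier further. The forecaster settled a little below the plain value and looked for the axis to stretch as conjugation was lost.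

The calculation answers this forecast in two parts, first the energies and then the geometry. Gas-phase electronic energy is meant, counted from the starting form. The rotation carries an 18.4 kcal/mol barrier. The barrier is that of a single starting conformer. For the barrier the guess was 16.5 kcal/mol, 1.9 kcal/mol too low. The end minus the start is 0.9 kcal/mol, too little to call one the lower.

The geometry begins with the ring methylenes on either side of the axis. C6 and C3 trade places: C6 is on the side of O1 at the start, C3 at the end. Only one of the two ways over the top was calculated. Two torsions, each running from O1 across C5-N2, follow that exchange. The torsion angle O1-C5-N2-C6 runs from about 0° at the start to 57° at the saddle and to about 175° at the end. At the saddle point the torsion O1-C5-N2-C3 comes to -59°; it is about 180° at the start and about 0° at the end. At the transition state C6 and C3 straddle the carbonyl plane and lean toward O1.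

The bonds at the axis come next, with the forecast's figure for the stretch alongside them. C5-N2 runs from 1.35 Å through 1.44 Å in the transition structure to 1.35 Å. For the axis at the transition state the guess, 1.44 Å, equals what was computed. The nitrogen and the acyl carbon carry the rest of the account. At the saddle point the sum of the three bond angles at N2 comes to about 325°; it is 360° at the start and 360° at the end. At the transition state C5-O1 is 1.21 Å; it is 1.23 Å at the start and 1.23 Å at the end. C5-C4 is 1.51 Å at the start, 1.50 Å at the saddle and 1.52 Å at the end. The potential approximates ωB97M-V/def2-TZVPD.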